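The question: for the step `COC(=O)C[C:4]1=[C:9](C)[CH2:5]S[CH2:6]1>>COC(=O)C[c:4]1[c:9](C)[cH:5]s[cH:6]1.[H][H]`, how high is the barrier and what does the transition state look like?

At first sight the forecaster thought that H6 on C6 and H5 on C5 would pass to each other in a single event. The drawing gives the frame for that thought. The reactant is a five-membered ring of one sulfur and four carbons. The sulfur is bonded to C6 and to C5, and each of these two carbons carries two hydrogens. C6 is joined to C4, C5 is joined to C9, and C4 and C9 share the ring double bond. C9 bears a methyl group, and C4 bears a methylene that leads on to the methyl ester group.

The step drawn here, read from left to right, is a loss of dihydrogen from a five-membered ring (a 1,4-elimination across the ring).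

Two bonds break and one forms: H5-C5 breaks, C6-H6 breaks and H5-H6 forms. In the ring as drawn on the product side, C4-C6 rises to a double bond, C5-C9 rises to a double bond and C9-C4 drops to a single bond. The products are a thiophene and dihydrogen.

The forecaster reasoned that the substituents would do little to this event. The forecaster argued that both groups would stand on the doubly bonded carbons and away from the carbons losing hydrogen. It also inferred that the near symmetry of the substitution should stretch the two carbon-hydrogen bonds to a similar extent. The price was thought to lie in the geometry. The forecaster pictured the two hydrogens as far apart and poorly aligned across the sulfur, and it expected heavy stretching and ring puckering before they could bond. The forecaster judged that this demand would fix the height of the barrier. At the saddle point the carbon-hydrogen bonds should be strongly stretched, and the contact between the two hydrogens should already be close to a bond. From these lengths the forecaster inferred that the transition state would be central.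

The height of the barrier comes first. What follows is free energy (low modes after Grimme, 1 M) at ωB97M-V/def2-TZVP on geometries from B3LYP-D3(BJ)/def2-SVP in the gas phase, with each barrier counted from the minimum at the reactant end of the path, wherever nothing else is named. With the saddle point and the minima on both sides kept as optimised at B3LYP-D3(BJ)/def2-SVP, the barrier in free energy (low modes after Grimme, 1 M) above the minimum at the reactant end of the path in the gas phase comes to 56.5 kcal/mol at B3LYP-D3(BJ)/def2-SVP, 62.6 kcal/mol at B3LYP/6-31G(d), 60.8 kcal/mol at M06-2X/def2-TZVP, 61.2 kcal/mol at ωB97X-D/def2-TZVP and 59.5 kcal/mol at ωB97M-V/def2-TZVP. The blind forecast of 57.0 kcal/mol for the barrier in free energy (low modes after Grimme, 1 M) above the minimum at the reactant end of the path at ωB97M-V/def2-TZVP//B3LYP-D3(BJ)/def2-SVP in the gas phase was 2.5 kcal/mol too low. The overall balance of the step comes to a 7.0 kcal/mol reaction energy in free energy (low modes after Grimme, 1 M) between the minima at the two ends of the path at ωB97M-V/def2-TZVP//B3LYP-D3(BJ)/def2-SVP in the gas phase.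

Now to the geometry of the saddle point, beginning with the new bond between the two hydrogens. The optimised structure has an H5-H6 distance of 1.04 Å at the transition state. The forecast of 0.97 Å for H5-H6 was 0.07 Å too short, which counts as a hit. The finished molecule has an H5-H6 distance of 0.76 Å at the product end of the path.

The carbon-hydrogen bond on C6 comes next. It runs from a C6-H6 distance of 1.10 Å at the reactant end of the path to a C6-H6 distance of 1.54 Å at the transition state. The forecast of 1.46 Å for C6-H6 was 0.08 Å too short, which counts as a hit. The bond from C5 to its departing hydrogen runs from an H5-C5 distance of 1.10 Å at the reactant end of the path to an H5-C5 distance of 1.53 Å at the transition state. H5-C5 at the transition state, 1.53 Å, and C6-H6, 1.54 Å, are about the same.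

The electrons can be followed as well. Bond orders are Wiberg bond orders in the IAO basis and charges are IAO charges, at B3LYP-D3(BJ)/def2-SVP. Among the bonds drawn as changing, the calculation has H5-H6 with a bond order of 0.44 at the transition state, H5-C5 with a bond order of 0.45 and C6-H6 with a bond order of 0.45. The bond order of H5-C5 at the transition state, 0.45, and that of C6-H6, 0.45, are about the same. The ring bonds stand as C5-C9 with a bond order of 1.26 at the transition state, C4-C6 with a bond order of 1.26 and C9-C4 with a bond order of 1.54.

On the first of the departing hydrogens the charge runs from 0.14 e on H6 at the reactant end of the path to 0.00 e on H6 at the transition state. The other hydrogen goes from 0.14 e on H5 at the reactant end of the path to 0.01 e on H5 at the transition state. The carbons they leave go from -0.32 e on C6 at the reactant end of the path to -0.27 e on C6 at the transition state, and from -0.31 e on C5 at the reactant end of the path to -0.27 e on C5 at the transition state.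

What remains is the progress of each bond. H5-H6 has made 44% of its change in bond order. H5-C5 has made 52% of its change in bond order, and C6-H6 has made 52% of its change in bond order. At the transition state, C6-H6 and H5-C5 are about equally far along, and along the path C6-H6 and H5-C5 change together. On average the three forming and breaking bonds stand at 49% of their change in bond order at the transition state, with a synchronicity of 0.95 at the transition state. The blind forecast that the transition state would be central holds: this is a central transition state.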